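`C/[N+:5]([CH2-:6])=[CH:2]/[C:4](C)=O.CS[C:1]#[CH:3]`

One group separates these two reactions: C2 carries an acetyl group in one and an ethyl group in the other, and everything else stays as drawn. The acetyl member runs `C/[N+:5]([CH2-:6])=[CH:2]/[C:4](C)=O.CS[C:1]#[CH:3]>>CS[C:1]1=[CH:3][C@@H:2]([C:4](C)=O)[N:5](C)[CH2:6]1`. The ethyl member starts from `[CH2-]/[N+](C)=C\CC` and meets the same alkyne, `C#CSC`.

Read the structures. N5 links C2 and C6, and the alkyne brings C3 and C1, with the methylthio group on C1. C2 bonds to C3 and C6 bonds to C1, so a ring of five atoms closes with N5 in it. The changed group sits directly on C2, an atom that gains a new bond in this step. C6, the site of the other new bond, stands one atom away from C2, across N5.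

What does the swap do to the barrier? Does the bond at C2 answer to it, or the bond at C6, or both? And what does each new bond look like at the transition state?

For the energies, barriers are counted from the separated molecules; unless something else is named they are given in electronic energy, in the gas phase, at ωB97M-V/def2-TZVP//B3LYP-D3(BJ)/def2-SVP. In the calculation, going from the acetyl member to the ethyl member lowers the barrier in electronic energy above the separated molecules at ωB97M-V/def2-TZVP//B3LYP-D3(BJ)/def2-SVP in the gas phase by 5.0 kcal/mol, from 3.1 kcal/mol to -1.9 kcal/mol.

Now the two transition states, one bond at a time. The acetyl member has an s-cis shape, and in the ethyl member the reacting atoms form a ring of five atoms. The bond to look at next is C2-C3, at the atom that carries the changed group. Across the pair, C2-C3 at the transition state of the acetyl member, 2.43 Å, is shorter than that bond at the transition state of the ethyl member, 2.49 Å. Then comes the bond at the other end of the unit: C6-C1 at the transition state of the acetyl member, 2.40 Å, is shorter than that bond at the transition state of the ethyl member, 2.64 Å. Within the acetyl member, C2-C3 at the transition state of the acetyl member, 2.43 Å, and C6-C1, 2.40 Å, are about the same. Within the ethyl member, C6-C1 at the transition state of the ethyl member, 2.64 Å, is longer than C2-C3, 2.49 Å.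

For the next question, bond orders are Wiberg bond orders in the IAO basis, at B3LYP-D3(BJ)/def2-SVP. How far has each bond come at that point? For the bond on C2, the share of its change in bond order that C2-C3 has made at the transition state of the ethyl member, 16%, is smaller than that at the transition state of the acetyl member, 22%. For the bond on C6, the share of its change in bond order that C6-C1 has made at the transition state of the ethyl member, 12%, is smaller than that at the transition state of the acetyl member, 23%. C6-C1 and C2-C3 are about equally far along at the transition state of the acetyl member. The transition state is early in both members.

The step ends at the ring products, `CSC1=C[C@@H](C(C)=O)N(C)C1` for the acetyl member and `CC[C@H]1C=C(SC)CN1C` for the ethyl member. On that side of the path, the reaction energy in electronic energy between the separate, relaxed molecules of the two sides at ωB97M-V/def2-TZVP//B3LYP-D3(BJ)/def2-SVP in the gas phase for the ethyl member, -87.5 kcal/mol, is lower than that for the acetyl member, -73.9 kcal/mol.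

Does the barrier go with the C6-C1 distance at the transition state?

In this pair the lower barrier in electronic energy above the separated molecules at ωB97M-V/def2-TZVP//B3LYP-D3(BJ)/def2-SVP in the gas phase goes with the longer C6-C1 distance at the transition state.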